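What can be said before any energy is asked for? Start from the drawing: `C1CO[B:6]([CH:9]2CC2)O1.C[C:8](=[O:3])[OH:4]>>C[C:8]([O:3][B:6]1OCCO1)=[O:4].C1C[CH2:9]1`. Boron B6 carries two oxygens of a ring of five atoms, and it also carries C9, a member of a ring of three carbons. On the other molecule, C8 carries a methyl group, the doubly bonded O3 and the singly bonded O4, and O4 holds H4.

Which bonds have to change? Set the two sides next to each other: B6-O3 forms and C9-H4 forms, while B6-C9 breaks and H4-O4 breaks. Two bonds form and two break. On the carboxyl carbon, C8-O3 drops to a single bond and O4-C8 rises to a double bond.

As drawn, from left to right, this step is a protonolysis of a carbon-boron bond by a carboxylic acid through a six-membered ring.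

Three things stay open. How high is the barrier? What does the dispersion term contribute? How far does the number differ from one level to another?

A sceptic asks first where the structures come from. The saddle point and the minima on both sides were optimised at B3LYP-D3(BJ)/def2-SVP, and each other level here is a single point on those geometries. The level is B3LYP-D3(BJ)/def2-SVP in the gas phase and the energies are given in electronic energy, unless something else is named; a barrier is counted from the separated molecules. On that footing the climb comes out as a barrier of 14.3 kcal/mol in electronic energy above the separated molecules at B3LYP-D3(BJ)/def2-SVP in the gas phase. For the two ends of the step, the calculation arrives at a -16.6 kcal/mol reaction energy in electronic energy between the separate, relaxed molecules of the two sides at B3LYP-D3(BJ)/def2-SVP in the gas phase.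

Can that barrier be taken at face value? Start the test by leaving out the dispersion term. On those geometries the calculation yields a barrier of 21.2 kcal/mol in electronic energy above the separated molecules at B3LYP/def2-SVP//B3LYP-D3(BJ)/def2-SVP in the gas phase. Beside it stands a -17.3 kcal/mol reaction energy in electronic energy between the separate, relaxed molecules of the two sides at B3LYP/def2-SVP//B3LYP-D3(BJ)/def2-SVP in the gas phase. And the dispersion term itself? At B3LYP-D3(BJ)/def2-SVP, in electronic energy, the D3(BJ) dispersion term lowers the barrier, counted from the separated molecules, by 6.9 kcal/mol.

Next the basis set changes while the dispersion term stays. Here the saddle point comes to a barrier of 16.1 kcal/mol in electronic energy above the separated molecules at B3LYP-D3(BJ)/6-31G(d)//B3LYP-D3(BJ)/def2-SVP in the gas phase. The two ends of the step stand at a -18.7 kcal/mol reaction energy in electronic energy between the separate, relaxed molecules of the two sides at B3LYP-D3(BJ)/6-31G(d)//B3LYP-D3(BJ)/def2-SVP in the gas phase. How far is that barrier from the starting value? Set against B3LYP-D3(BJ)/def2-SVP, B3LYP-D3(BJ)/6-31G(d)//B3LYP-D3(BJ)/def2-SVP raises the barrier, counted from the separated molecules, by 1.8 kcal/mol, both in electronic energy in the gas phase.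

What happens with another functional on the original basis set? The calculation now has a barrier of 16.2 kcal/mol in electronic energy above the separated molecules at ωB97X-D/def2-SVP//B3LYP-D3(BJ)/def2-SVP in the gas phase. For the ends of the step it has a -15.3 kcal/mol reaction energy in electronic energy between the separate, relaxed molecules of the two sides at ωB97X-D/def2-SVP//B3LYP-D3(BJ)/def2-SVP in the gas phase. And the shift? Set against B3LYP-D3(BJ)/def2-SVP, ωB97X-D/def2-SVP//B3LYP-D3(BJ)/def2-SVP raises the barrier, counted from the separated molecules, by 1.9 kcal/mol, both in electronic energy in the gas phase.

Two levels remain, and they share one functional on two different basis sets. The first of them brings a barrier of 14.9 kcal/mol in electronic energy above the separated molecules at M06-2X/6-31G(d)//B3LYP-D3(BJ)/def2-SVP in the gas phase. With it comes a -19.6 kcal/mol reaction energy in electronic energy between the separate, relaxed molecules of the two sides at M06-2X/6-31G(d)//B3LYP-D3(BJ)/def2-SVP in the gas phase. What is the shift there? Set against B3LYP-D3(BJ)/def2-SVP, M06-2X/6-31G(d)//B3LYP-D3(BJ)/def2-SVP moves the barrier, counted from the separated molecules, by 0.6 kcal/mol, which counts as about the same, both in electronic energy in the gas phase. The second brings a barrier of 19.0 kcal/mol in electronic energy above the separated molecules at M06-2X/def2-TZVP//B3LYP-D3(BJ)/def2-SVP in the gas phase. With it comes a -16.3 kcal/mol reaction energy in electronic energy between the separate, relaxed molecules of the two sides at M06-2X/def2-TZVP//B3LYP-D3(BJ)/def2-SVP in the gas phase. One last question asks for the shift of that barrier. Set against B3LYP-D3(BJ)/def2-SVP, M06-2X/def2-TZVP//B3LYP-D3(BJ)/def2-SVP raises the barrier, counted from the separated molecules, by 4.7 kcal/mol, both in electronic energy in the gas phase.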